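Note to self on calibration, one cycloaddition. The forecaster saw the two drawn structures, the list of bonds that change, the level and the medium. It saw nothing of the calculation: no energy, no length, no bond order.

What the drawing shows. Partner A is `[CH2:5]=[O+:4][O-:3]`, which bears O3, O4 and C5, and partner B is `CO[C:6]1=[CH:2]CCCC1=O`, which bears C2 and C6. Partner A is a three-atom chain with a formal positive charge on O4 and a formal negative charge on O3. Partner B is a six-membered ring with a ketone, and its ring double bond joins C6 and C2. C6 carries the methoxy group and sits next to the ketone carbon. C2 carries one hydrogen. In the product `CO[C@:6]12[CH2:5][O:4][O:3][C@H:2]1CCCC2=O` a new five-membered ring with two neighbouring oxygens is fused to the old ring. C5-C6 forms and O3-C2 forms. C6-C2 drops to a single bond, and C5-O4 drops to a single bond too. The calculated saddle point has the endo shape.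

Now the forecast. The forecaster reasoned that partner A is a very reactive dipole, with C5 as its electrophilic end and O3 as its nucleophilic end. It thought of the double bond of partner B as polarised both ways, and it pictured C6 as the electron-rich carbon and C2 as the electron-poor one, a picture that is probably mistaken, since the methoxy group donates to C2 rather than to C6. The forecaster argued that each end of partner A would therefore meet the carbon that suits it, so the barrier above the complex should be low. It expected the quaternary centre made at C6 to add something to that barrier. The forecaster judged the reaction to be strongly exothermic, since two pi bonds would be traded for two sigma bonds. From that and from the low barrier it expected an early transition state. On the lengths, the forecaster reasoned from its probably mistaken picture of C6 that C5-C6 would pair the most electrophilic atom with the most nucleophilic one. It expected C5-C6 to be the more advanced and shorter contact, and it expected O3-C2 to lag and be the longer one.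

On to the calculation, geometry to begin with. The optimised saddle point has C5-C6 measuring 2.36 Å at the transition state. The forecast of 2.12 Å for C5-C6 was 0.24 Å too short. The other contact comes out as O3-C2 measuring 2.21 Å. For this oxygen-carbon distance, the forecast of 2.30 Å for O3-C2 was 0.09 Å too long, which counts as a hit. The guess that C5-C6 would be the shorter of the two contacts did not hold. For scale, the finished ring has C5-C6 measuring 1.56 Å at the product end of the path and O3-C2 measuring 1.42 Å.

How far have the bonds come? A convention is needed for that: the charges are IAO charges and the bond orders are of Wiberg's kind, in the IAO basis, at B3LYP-D3(BJ)/def2-SVP. By this count, the bond order of C5-C6 at the transition state, 0.24, and that of O3-C2, 0.27, are about the same. The calculation also gives a synchronicity of 0.94 at the transition state, and the path has a single stage. The two bonds that give up order show a C5-O4 bond order of 1.37 at the transition state and a C6-C2 bond order of 1.45. As an overall gauge, on average the two forming bonds stand at 25% of their change in bond order. Where the saddle point sits on the path: the blind forecast that the transition state would be early holds: the saddle point is early.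

Charge flow between the partners is the next question. In the frontier orbitals, the gap from the HOMO of partner A to the LUMO of partner B at B3LYP-D3(BJ)/def2-SVP, 5.5 eV, is larger than the gap from the HOMO of partner B to the LUMO of partner A at B3LYP-D3(BJ)/def2-SVP, 3.9 eV. At the saddle point, partner A has taken up 0.09 e of charge at the transition state.

Energies come at the end of these notes, with their convention up front: energies are given in electronic energy at M06-2X/def2-TZVP//B3LYP-D3(BJ)/def2-SVP in the gas phase, unless something else is named, and a barrier is counted from the complex of the two partners. Between the two ends the calculation finds a -51.3 kcal/mol reaction energy in electronic energy between the minima at the two ends of the path at M06-2X/def2-TZVP//B3LYP-D3(BJ)/def2-SVP in the gas phase. The climb to the saddle point is a barrier of 6.9 kcal/mol in electronic energy above the complex of the two partners at M06-2X/def2-TZVP//B3LYP-D3(BJ)/def2-SVP in the gas phase. The blind forecast of 7.5 kcal/mol for the barrier in electronic energy above the complex of the two partners at M06-2X/def2-TZVP//B3LYP-D3(BJ)/def2-SVP in the gas phase was 0.6 kcal/mol too high, which counts as a hit.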